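The forecaster in this case could see the drawn structures, the bonds that change and the question asked; it could see no computed number. The step as drawn is `C1(=S)N(N=C(/C1=C\Nc1c[c:9]([N+](=O)[O-])[cH:6][cH:2]c1O)C)c1ccccc1.[CH3:1]>>c1c(N2C(/C(C(C)=N2)=C/NC2=C[C:9]([N+](=O)[O-])[C@@H:6]([CH3:1])[CH:2]=C2O)=S)cccc1`. The change drawn is an addition of a small carbon radical to a ring carbon of a six-membered aromatic ring. The six-membered ring of the substrate bears a nitro group, a hydroxyl group and a nitrogen side chain. The attacked carbon, C6, carries one hydrogen and has C9 and C2 as ring neighbours, and C9 bears the nitro group. The new bond is C6-C1, between that ring carbon and the carbon of the methyl radical.

The forecaster reasoned that the new bond would cost the ring its aromatic character, and that the transition state should therefore be early; the inference is mistaken, since that cost by itself favors a later transition state. It judged addition to plain benzene to be the reference case. It reasoned that attack at C6 would place the unpaired electron on C9, on the carbon bearing the nitrogen substituent, and on C2. The nitro group should spread spin onto its oxygens, and the nitrogen lone pair should add further stabilization. The forecaster thought that this pairing of acceptor and donor should be especially favorable. It also argued that a slightly nucleophilic methyl radical should be attracted to a ring activated by the nitro group. The forecaster concluded that the barrier should lie below the benzene value. It expected the forming bond to remain long at the saddle point, and it reasoned that the lower barrier should push that bond slightly beyond the benzene case.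

Behind both energies and geometries stands a neural network potential named OrbMol v2. For the energies, the zero is the separated molecules, in gas-phase electronic energy. The addition at C6 comes with a barrier of 6.2 kcal/mol. The blind forecast of 5.5 kcal/mol for the barrier lay 0.7 kcal/mol too low. The step as a whole has a reaction energy of -21.3 kcal/mol between the separate, relaxed molecules of the two sides. The path began from a single initial conformer.

The geometry can be read at the ring and then at the new bond. The ring around C6 shows C9-C6 at 1.38 Å at the start of the path and C6-C2 measuring 1.38 Å at the reactant end. The same pair appears with C9-C6 measuring 1.40 Å at the transition state and C6-C2 measuring 1.41 Å in the transition structure. Then come C9-C6 measuring 1.49 Å at the end of the path and C6-C2 measuring 1.50 Å at the path's product end. The methyl carbon is bonded to the ring in the final structure, with C6-C1 at 1.54 Å at the path's product end. The structure at the barrier top has C6-C1 of length 2.23 Å at the saddle point. The guess of 2.33 Å for C6-C1 turned out 0.10 Å too long. The potential approximates ωB97M-V/def2-TZVPD. The energy of the separated reactants was raised by four tenths of a kcal/mol, a correction fitted to DFT on steps of this kind.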